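In the reactant `[H]/N=[C:4](\C)[C:1](C)(N)[CH:3]=[C:9]=C` the carbon C1 is saturated and bears four different groups: a methyl group, an amino group, the imine carbon C4 and the allenyl carbon C3. C4 is the carbon of an imine with a hydrogen on its nitrogen, and it carries a methyl group of its own. C3 bears one hydrogen and is double-bonded to C9, the middle carbon of the allene, which is double-bonded to a terminal methylene group. In the product `[H]/N=[C:4](\C)[C:9](=C)/[CH:3]=[C:1](\C)N` the imine carbon stands on C9. Setting the two drawings side by side gives the list of changes. C4-C1 breaks and C4-C9 forms. C9-C3 drops to a single bond, and C1-C3 rises to a double bond. The methylene group on C9 is drawn double-bonded on both sides, and the amino group and the methyl group on C1 are the same in reactant and product. The four reacting atoms C4, C1, C3 and C9 form a ring of four at the transition state, so the imine group is handed from one end of a three-carbon unit to the other.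

What would one expect of such a shift from the structures alone? The forecaster reasoned that C1 should take on positive character as its bond to C4 lengthens, and that the lone pair of the amino nitrogen should spread this charge. It thought that the imine nitrogen could take up negative character on the migrating carbon. The forecaster argued that this polarisation would make a formally disfavoured shift feasible, and that the middle allene carbon should be easy to attack since bending an allene was thought to cost little. The forecaster concluded that the barrier should be moderate rather than prohibitive. Because the amino group was thought to make cleavage the easier part, the forecaster expected the breaking bond to have changed more than the forming one at the transition state. It pictured both distances as long, and it expected the forming bond to be the longer of the two.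

The geometry of the saddle point comes next. The calculation gives 1.97 Å for C4-C1 and 1.82 Å for C4-C9 at the transition state. On the breaking bond: the forecast of 2.15 Å for C4-C1 came out 0.18 Å too long. On the forming bond: the forecast of 2.25 Å for C4-C9 came out 0.43 Å too long. How far each bond has come is a matter of bond orders; the bond orders are of Wiberg's kind, in the IAO basis and the charges are IAO charges, at B3LYP-D3(BJ)/def2-SVP on the data set's geometries. The calculation gives a bond order of 0.48 for C4-C1 at the transition state and a bond order of 0.56 for C4-C9. In shares of the whole change, C4-C1 has made 49% of its change in bond order, and C4-C9 has made 56% of its change in bond order. On the two changing bonds: the blind forecast that C4-C1 would be further along than C4-C9 at the transition state is one that the numbers lean against: they put C4-C9 ahead, though not by enough on every measure for a firm call. The two bonds of the carbon chain can be asked about as well, and the calculation gives a bond order of 1.67 for C9-C3 at the transition state and a bond order of 1.09 for C1-C3. Does charge build up on the carbon that the imine group leaves? The calculation gives 0.18 e on C1 and 0.12 e on C4. On where the saddle point stands between the two sides: the transition state is central.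

How high is the barrier? On the convention for the energies: unless something else is named, an energy here is an electronic energy at B3LYP-D3/TZVP in the gas phase, and a barrier is counted from the reactant as the data set optimised it on its own. The RGD1 data set reports no path followed from this saddle point at a DFT level; it assigned the saddle point to this reaction with a trained classifier; the energies, at B3LYP-D3/TZVP, are the set's own, and the bond orders and charges are ours, at B3LYP-D3(BJ)/def2-SVP on the set's geometries. The data set lists this step in the opposite direction: the side told here as the reactant is the one that it lists as the product, and the barrier told here is counted from the data set's own energies of the saddle point and of that side. The calculation gives a 59.3 kcal/mol barrier in electronic energy at B3LYP-D3/TZVP in the gas phase (above the reactant as the data set optimised it on its own). On this height: the blind forecast of 36.0 kcal/mol for the barrier in electronic energy at B3LYP-D3/TZVP in the gas phase (above the reactant as the data set optimised it on its own) came out 23.3 kcal/mol too low. For the two sides of the step the calculation gives a -20.4 kcal/mol reaction energy in electronic energy at B3LYP-D3/TZVP in the gas phase (between the molecules of the two sides, each as the data set optimised it on its own). For the way back the calculation gives a reverse barrier of 79.7 kcal/mol in electronic energy at B3LYP-D3/TZVP in the gas phase (above the product as the data set optimised it on its own).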